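The propyl member: `CCC/C(C)=[C:7]1/[CH2:5][C:4](=O)[O:6]1>>CCCC(C)=[C:7]=[CH2:5].O=[C:4]=[O:6]`. The isopropoxy member: `C/C(OC(C)C)=[C:7]1\[CH2:5][C:4](=O)[O:6]1>>CC(OC(C)C)=[C:7]=[CH2:5].O=[C:4]=[O:6]`. As drawn, from left to right, either reaction is a loss of carbon dioxide from a 4-alkylidene beta-lactone to an allene.

What stays the same in both reactions is the ring and everything that happens to it. Each molecule holds a four-membered lactone ring. Going round it, C7 is bonded to C5, a methylene carbon; C5 to C4, the carbonyl carbon; C4 to O6, the ring oxygen; and O6 back to C7. Outside the ring, C7 carries a double bond to an unlabelled alkene carbon, and that carbon bears a methyl group in both members. Two ring bonds break, C5-C4 and O6-C7. The other two ring bonds, C5-C7 and C4-O6, each rise to a double bond. The products are carbon dioxide, built from C4, O6 and the carbonyl oxygen, and an allene, in which C7 is the middle carbon, double-bonded to C5 on one side and to the unlabelled alkene carbon on the other. The one group that changes is the second substituent on that alkene carbon: a propyl group in the propyl member, joined through carbon, and an isopropoxy group in the isopropoxy member, joined through its oxygen. It sits next to C7, a reacting atom, and stays on its carbon in the allene.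

Both levels use one set of geometries, optimised at B3LYP-D3(BJ)/def2-SVP; no lower barrier is named where the two lie within 1.0 kcal/mol; the zero of both barriers is the reactant at its lowest located minimum; the barriers are given in electronic energy, in the gas phase. At B3LYP-D3(BJ)/def2-SVP, the propyl member has a barrier of 44.4 kcal/mol and the isopropoxy member one of 47.0 kcal/mol: the two lie 2.6 kcal/mol apart, and the propyl member has the lower barrier. At ωB97M-V/def2-TZVP the barrier is 48.5 kcal/mol for the propyl member and 51.9 kcal/mol for the isopropoxy member: the two lie 3.4 kcal/mol apart, and the propyl member has the lower barrier. The propyl member's barrier moves by +4.1 kcal/mol from B3LYP-D3(BJ)/def2-SVP to ωB97M-V/def2-TZVP, the isopropoxy member's by +4.9 kcal/mol: the gap (the isopropoxy member's barrier less the propyl member's) goes from +2.6 kcal/mol to +3.4 kcal/mol and so moves by 0.8 kcal/mol. Taking the counted pairs of the class together, 59 pairs of 50 reactions, a single barrier moves by a median of 4.0 kcal/mol, the gap of a pair by a median of 0.4 kcal/mol, signs left aside; eight of ten gaps stay within 0.6 kcal/mol; of the 42 pairs with a called gap at B3LYP-D3(BJ)/def2-SVP the order is the same at ωB97M-V/def2-TZVP for 37, the other way round for none and too close to call for 5; the class's count takes in this pair too. As for a further pair of this class, the gap at B3LYP-D3(BJ)/def2-SVP stands for the gap at ωB97M-V/def2-TZVP, give or take 0.6 kcal/mol in eight cases of ten; a single barrier is another matter: its median move, 4.0 kcal/mol, is at least twice the gap's, 0.4 kcal/mol; how true either level is lies outside these numbers. For this pair the gap's move is 0.8 kcal/mol: beyond the 0.6 kcal/mol that covers eight cases of ten; and the order stands: the lower barrier is the propyl member's at B3LYP-D3(BJ)/def2-SVP and at ωB97M-V/def2-TZVP.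

How often such an estimate holds was counted on some computed cases of the class; for further cases it may hold less often.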